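The reacting triple bond of `CC[C:1]#[C:5]c1c(F)c(F)c(F)c(F)c1F` carries an ethyl group on C1 and a pentafluorophenyl group on C5. In `CC[C:1]#[C:5]c1ccc(C(C)=O)cc1` the same ethyl group stands on C1, and C5 carries a 4-acetylphenyl group. Each alkyne meets difluorocarbene, `[F:2][C:9][F:7]`, whose carbon is C9. The pentafluorophenyl member runs as `[F:2][C:9][F:7].CC[C:1]#[C:5]c1c(F)c(F)c(F)c(F)c1F>>CC[C:1]1=[C:5](c2c(F)c(F)c(F)c(F)c2F)[C@@:9]1([F:2])[F:7]`, and the 4-acetylphenyl member as `F[C:9][F:2].CC[C:1]#[C:5]c1ccc(C(C)=O)cc1>>CC[C:1]1=[C:5](c2ccc(C(C)=O)cc2)[C@:9]1(F)[F:2]`. Two bonds form, C9-C1 and C9-C5, and C1-C5 drops to a double bond.

Where does the change sit? It sits on C5, an atom that gains a bond, while C1 keeps its ethyl group in both members. The pentafluorophenyl ring has five fluorines, and two of them stand on the ring carbons next to the one bonded to C5. The 4-acetylphenyl ring has its acetyl group on the ring carbon opposite that attachment point.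

What should this change do to the barrier? The forecaster pictured the carbene as an electrophile that would take up pi density from the alkyne. It reasoned that any aryl group pulling density out of the triple bond should raise the barrier. The forecaster reasoned that the acetyl group would withdraw through only one of the two pi systems of the triple bond. It expected the five fluorines to deplete both pi systems through the sigma framework. It also thought the pentafluorophenyl ring would be a poor sink for positive charge building at C5. The forecaster argued that the ortho fluorines should repel the fluorines of the approaching carbene. The forecaster expected the 4-acetylphenyl member to have the lower barrier. It also guessed a figure for the gap between the two barriers.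

Barriers are counted from the separated molecules; unless something else is named they are given in electronic energy, in the gas phase, at ωB97M-V/def2-TZVP//B3LYP-D3(BJ)/def2-SVP. The blind forecast that the 4-acetylphenyl member would have the lower barrier holds: the barrier in electronic energy above the separated molecules at ωB97M-V/def2-TZVP//B3LYP-D3(BJ)/def2-SVP in the gas phase for the pentafluorophenyl member, 6.4 kcal/mol, is higher than that for the 4-acetylphenyl member, 5.2 kcal/mol. From one member to the other, the barrier in electronic energy above the separated molecules at ωB97M-V/def2-TZVP//B3LYP-D3(BJ)/def2-SVP in the gas phase of the 4-acetylphenyl member lies 1.2 kcal/mol below that of the pentafluorophenyl member. As to the size of this gap, the blind forecast of 1.5 kcal/mol for the gap by which the 4-acetylphenyl member would lie below the other, both barriers taken in electronic energy above the separated molecules at ωB97M-V/def2-TZVP//B3LYP-D3(BJ)/def2-SVP in the gas phase, came out 0.3 kcal/mol too large, which counts as a hit.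

What do the two transition states look like? The changed group stands on C5. The bond to ask about next is C9-C5, and then C9-C1. By bond order is meant the Wiberg bond order in the IAO basis, at B3LYP-D3(BJ)/def2-SVP. The two members are about the same in the mean share of their change in bond order that the two forming bonds have made, the share of its change in bond order that C9-C1 has made, the share of its change in bond order that C9-C5 has made and the synchronicity, all at the transition state. The transition state is early in both members.

Where does each step end? Both end at the ring-closed product as drawn, and the calculation places the two ends side by side: the reaction energy in electronic energy between the separate, relaxed molecules of the two sides at ωB97M-V/def2-TZVP//B3LYP-D3(BJ)/def2-SVP in the gas phase for the pentafluorophenyl member, -51.2 kcal/mol, and that for the 4-acetylphenyl member, -51.4 kcal/mol, are about the same.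

One question remains: how do the two barriers look at the level used for the geometries? The barrier in electronic energy above the separated molecules at B3LYP-D3(BJ)/def2-SVP in the gas phase for the pentafluorophenyl member, -0.1 kcal/mol, and that for the 4-acetylphenyl member, -0.9 kcal/mol, are about the same.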